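Let us begin at the reactant end of the path, before any bond has started to change, and read the step as drawn: `CO[c:2]1[cH:9][cH:7]c(=O)o[cH:6]1.c1csc([C:8]#[CH:3])c1>>CO[C:2]1=[CH:9][C@H:7]2C(=O)O[C@@H:6]1[CH:3]=[C:8]2c1cccs1`. As drawn, from left to right, this step is a Diels-Alder reaction of a 2-pyrone with an alkyne.

What do you have on the left? Two molecules. The pyrone `CO[c:2]1[cH:9][cH:7]c(=O)o[cH:6]1` is a ring of six atoms: a ring oxygen, a carbonyl carbon beside it, and four other ring carbons, which run C7, C9, C2, C6 from the carbonyl carbon round to the ring oxygen. Keep that four-carbon stretch in mind, because you will need it. As drawn, it holds the double bonds C7-C9 and C2-C6, with the single bond C9-C2 between them. The alkyne `[CH:3]#[C:8]c1cccs1` is a thiophene with a carbon-carbon triple bond on the ring carbon next to sulfur. Its two alkyne carbons are C8, which carries the thiophene ring, and C3, which carries a hydrogen.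

Which atoms meet? The two ends of the four-carbon stretch meet the two alkyne carbons. C7 bonds to C8 and C6 bonds to C3, so two bonds form, C7-C8 and C6-C3, and no bond breaks.

What happens to the bonds in between? C7-C9 drops to a single bond, and so does C2-C6. C9-C2 rises to a double bond. C8-C3 drops to a double bond.

Now look at the right-hand side, the product `CO[C:2]1=[CH:9][C@H:7]2C(=O)O[C@@H:6]1[CH:3]=[C:8]2c1cccs1`. C6 and C7 are joined there by three bridges of two atoms each: C2 and C9, C3 and C8, and the ring oxygen with the carbonyl carbon.

What does this step bear at the reacting atoms? Take them one at a time. C7 carries a hydrogen and is bonded to the carbonyl carbon. C6 carries a hydrogen and is bonded to the ring oxygen. The other ring neighbour of C6 is C2, and C2 bears the methoxy group. C9, between C2 and C7, carries a hydrogen. On the alkyne side, C8 bears the thiophene ring and C3 bears its hydrogen. In the product, then, the thiophene ring stands on C8, bonded to C7, and the methoxy group stands on C2, bonded to C6.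

At B3LYP-D3(BJ)/def2-SVP in the gas phase: electronic energies, counted from the complex of the two partners; a bond's progress is the share made of its change in Wiberg bond order between the path's two ends. The step has a barrier of 21.9 kcal/mol and a reaction energy of -35.2 kcal/mol. At the saddle point C7-C8 measures 3.09 Å (bond order 0.11) and C6-C3 measures 1.92 Å (bond order 0.49). On the mean the two forming bonds have come 30% of their way at the saddle point; the 375 steps of its class computed alike show a median of 33%, eight of ten between 31% and 34%: this step lies at the lower edge of that span, within a point of its end. Halved at the median of their reaction energies, -32.2 kcal/mol, these steps show a median of 32% at the saddle points of the more downhill half and of 34% in the other half: in this class the bonds have come less far at the saddle points of the more downhill steps; this step is of the more downhill half. Beside two other classes computed alike, from the most downhill on, each with its median reaction energy and the median of how far the bonds have come at its saddle points: 179 steps of the kind an epoxidation of an alkene by a peracid (the Prilezhaev reaction): -53.6 kcal/mol, 27%; this step's own class, 375 steps: -32.2 kcal/mol, 33%; 276 steps of the kind a retro-hetero-Diels-Alder loss of sulfur dioxide from a sultine to a diene: +7.3 kcal/mol, 55%. In this step's class the bonds have come within 2 points of the class's median in eight of ten or more of the steps: so much to allow for on a next step of the class; less far the more downhill that next step is. With the geometries unchanged, a better level, ωB97M-V/def2-TZVP, gives this step a barrier of 29.0 kcal/mol and a reaction energy of -40.4 kcal/mol. At ωB97M-V/def2-TZVP the median reaction energy for this step's class would be about -36 kcal/mol in place of -32.2 kcal/mol.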